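We start at the board with the reaction as drawn: `[CH:8]#[CH:4].O=C(O)/[C:3](=[N:9]\O)[NH2:1]>>[H]/[N:1]=[C:3](\C(=O)O)[N:9](O)[CH:4]=[CH2:8]`. An amidoxime that carries a carboxylic acid group meets ethyne; N9-C4 and C8-H1 form, N1-H1 breaks, and the reacting atoms close a ring of six atoms at the transition state. Of the new bond between the oxime nitrogen and one alkyne carbon, the new bond between the other alkyne carbon and the hydrogen, and the amino group's bond to that hydrogen, which has come furthest at the transition state?

To name the two molecules, partner A is `[NH2:1]/[C:3](=[N:9]/O)C(=O)O`, which bears N1, C3, H1 and N9, and partner B is `[CH:8]#[CH:4]`, which bears C4 and C8. In the calculation at the reactant end of the path the two partners lie side by side in one complex.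

In the order reactant end of the path, transition state, product end, the bonds that change have these Wiberg orders (IAO basis, at B3LYP-D3(BJ)/def2-SVP): C8-H1 0.00, 0.17, 0.93; N9-C4 0.03, 0.46, 1.08; N1-H1 0.89, 0.72, 0.01; C3-N1 1.19, 1.36, 1.78; N9-C3 1.67, 1.47, 1.12; C4-C8 2.97, 2.42, 1.87.

N9-C4 joins the oxime nitrogen, which keeps its hydroxyl group, to an alkyne carbon, and C8-H1 joins the other alkyne carbon to the hydrogen of the amino group; at the transition state N9-C4, which forms, has gone through 41% of its change in bond order, the most among the bonds that form or break, and C8-H1, which forms, through 18%, the least.

Atom by atom, the IAO charge, at B3LYP-D3(BJ)/def2-SVP, in e at the reactant end of the path, the transition state, the product end: H1 0.27, 0.26, 0.17; N1 -0.47, -0.42, -0.45; C3 0.18, 0.21, 0.19; N9 -0.19, -0.08, 0.02; C4 -0.21, -0.10, -0.05; C8 -0.21, -0.40, -0.34.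

C8 is the alkyne carbon that receives the amino hydrogen H1 and ends as the terminal carbon of the vinyl group; on the way to the transition state C8 has become more negative by 0.19 e: the largest such shift among the named atoms.

C4 is the alkyne carbon that bonds to nitrogen, and N9 is the oxime nitrogen, set between the hydroxyl oxygen and the carbon C3 that holds the acid group; on the way to the transition state C4 and N9 have become more positive by 0.11 e and 0.11 e: the two largest such shifts among the named atoms.

For the amidoxime and the alkyne as whole molecules, partner A as a whole bears a net charge of +0.19 e at the transition state: it has given up that much negative charge to the other partner.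

Added up over the changing bonds that end at one atom, the Wiberg orders at the reactant end of the path, at the transition state and at the product end come to: C8 (C8-H1 and C4-C8): 2.97, 2.59, 2.80, lowest at the transition state; C4 (N9-C4 and C4-C8): 3.00, 2.88, 2.95, at the transition state neither lowest nor highest by as much as 0.10; N9 (N9-C4 and N9-C3): 1.70, 1.93, 2.20, at the transition state neither lowest nor highest by as much as 0.10.

For this transfer of H1 with closure of N9-C4, we arrive at a barrier in electronic energy above the separated molecules at ωB97M-V/def2-TZVP//B3LYP-D3(BJ)/def2-SVP in the gas phase that comes to 28.1 kcal/mol.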